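What do the drawings settle before any energy enters? The reaction is `CC(C)/[CH:1]=[S+:4]/[O-:5].c1ccc(C[C:9]#[CH:8])nc1>>CC(C)[C@H:1]1[S:4][O:5][C:9](Cc2ccccn2)=[CH:8]1`. An isopropyl group sits on C1, and S4 next to it carries O5. On the other partner C8 is the alkyne end with its hydrogen, while C9 bears a methylene group that leads to a pyridine ring. C1-C8 forms, O5-C9 forms, C1-S4 drops to a single bond, and C8-C9 drops from a triple to a double bond. The product `CC(C)[C@@H]1C=C(Cc2ccccn2)OS1` carries a five-membered ring. The step drawn here, read from left to right, is a 1,3-dipolar cycloaddition of a sulfine (a thiocarbonyl oxide) to an alkyne.

How costly should such a step be? The forecaster reasoned that a strong, polarised sulfur-oxygen bond made the sulfine a fairly stabilised dipole. Addition to a plain alkyne should then cost more than addition of a highly reactive dipole. The forecaster thought the isopropyl group would raise the barrier a little. And how much energy should come back? The forecaster argued that two new single bonds would be bought with two pi bonds and a weakened sulfur-oxygen link. The forecaster expected a downhill step with no extra gain from the new ring.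

What must be fixed before any number means something? The convention comes first: the level is ωB97M-V/def2-TZVP//B3LYP-D3(BJ)/def2-SVP in the gas phase and the energies are given in electronic energy, unless something else is named; a barrier is counted from the separated molecules. For the separated molecules, the calculation arrives at a barrier in electronic energy above the separated molecules at ωB97M-V/def2-TZVP//B3LYP-D3(BJ)/def2-SVP in the gas phase that comes to 20.3 kcal/mol. The blind forecast of 22.0 kcal/mol for the barrier in electronic energy above the separated molecules at ωB97M-V/def2-TZVP//B3LYP-D3(BJ)/def2-SVP in the gas phase was 1.7 kcal/mol too high, which counts as a hit.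

Can a bare electronic energy stand for the whole story? Next in line stands a barrier in electronic energy with zero-point energy above the separated molecules at ωB97M-V/def2-TZVP//B3LYP-D3(BJ)/def2-SVP in the gas phase that comes to 21.4 kcal/mol. Enthalpy comes after it, with a barrier in enthalpy above the separated molecules at ωB97M-V/def2-TZVP//B3LYP-D3(BJ)/def2-SVP in the gas phase that comes to 20.9 kcal/mol. Free energy is the next question, and the harmonic treatment yields a barrier in free energy (harmonic, 1 atm) above the separated molecules at ωB97M-V/def2-TZVP//B3LYP-D3(BJ)/def2-SVP in the gas phase that comes to 34.5 kcal/mol. What of the low modes? Their treatment after Grimme brings a barrier in free energy (low modes after Grimme, 1 atm) above the separated molecules at ωB97M-V/def2-TZVP//B3LYP-D3(BJ)/def2-SVP in the gas phase that comes to 35.5 kcal/mol.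

One choice remains open. The standard state of a free energy for dissolved molecules is a fixed concentration at which every species is taken to stand. The molar standard state gives a barrier in free energy (harmonic, 1 M) above the separated molecules at ωB97M-V/def2-TZVP//B3LYP-D3(BJ)/def2-SVP in the gas phase that comes to 32.6 kcal/mol. With the low modes after Grimme, the same standard state gives a barrier in free energy (low modes after Grimme, 1 M) above the separated molecules at ωB97M-V/def2-TZVP//B3LYP-D3(BJ)/def2-SVP in the gas phase that comes to 33.6 kcal/mol.

Where, though, does the count begin? A second start of the count gives a barrier in electronic energy above the complex of the two partners at ωB97M-V/def2-TZVP//B3LYP-D3(BJ)/def2-SVP in the gas phase that comes to 24.3 kcal/mol. The same zero in molar free energy shows a barrier in free energy (harmonic, 1 M) above the complex of the two partners at ωB97M-V/def2-TZVP//B3LYP-D3(BJ)/def2-SVP in the gas phase that comes to 27.1 kcal/mol.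

Where does the step lead? The path ends with a reaction energy in electronic energy between the minima at the two ends of the path at ωB97M-V/def2-TZVP//B3LYP-D3(BJ)/def2-SVP in the gas phase that comes to -50.8 kcal/mol. The same path also has a reaction energy in electronic energy between the minima at the two ends of the path at B3LYP-D3(BJ)/def2-SVP in the gas phase that comes to -60.2 kcal/mol. The two sides have a reaction energy in electronic energy between the separate, relaxed molecules of the two sides at ωB97M-V/def2-TZVP//B3LYP-D3(BJ)/def2-SVP in the gas phase that comes to -54.7 kcal/mol. The blind forecast of -36.0 kcal/mol for the reaction energy in electronic energy between the separate, relaxed molecules of the two sides at ωB97M-V/def2-TZVP//B3LYP-D3(BJ)/def2-SVP in the gas phase was 18.7 kcal/mol too high.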